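The two partners are `C=[C:8]=[CH2:2]` and `N[CH2:7][CH2:3]N`. In the first, C8 is the middle carbon of a chain of three, doubly bonded on both sides; C2 is one of its methylene ends. In the second, C7 and C3 are neighbours joined by a single bond. Each of them bears an amino group, and each holds one of the hydrogens that move, H7 on C7 and H3 on C3.

The products are `C=[CH:8][CH3:2]` and `N/[CH:7]=[CH:3]/N`. Reading one side against the other gives the list of changes. C8-H7 forms and C2-H3 forms. H7-C7 breaks and H3-C3 breaks. C7-C3 rises to a double bond, with an amino group at each end of it, and C2-C8 drops to a single bond. The other double bond at C8 is drawn the same on both sides.

The atoms that take part are C8, H7, C7, C3, H3 and C2. Linked in this sequence they close on themselves, and at the transition state the reacting atoms form a ring of six.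

Three things are open. Do the four bonds to hydrogen change in a single go or in separate stretches? Where on the path does the transition state lie? How high is it?

Some conventions come ahead of the numbers: the bond orders are of Wiberg's kind, in the IAO basis, and energies are given in electronic energy at B3LYP-D3(BJ)/def2-SVP in the gas phase, unless something else is named, and a barrier is counted from the complex of the two partners.

The walk starts at the reactant end, and the things to look at are the two gaps that the hydrogens must cross and the two bonds that still hold them. 3% into the stretch of the path in which the bonds change, the electronic energy at B3LYP-D3(BJ)/def2-SVP in the gas phase stands at 23.2 kcal/mol above the complex of the two partners; C2-H3 is 1.97 Å long (bond order 0.05), C8-H7 is 1.84 Å long (0.06), H3-C3 is 1.09 Å long (0.90), H7-C7 is 1.11 Å long (0.88).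

How is the change spread over the path from here? According to the calculation, along the path the bonds change in one stage.

Where does the top stand? On the computed path the transition state comes at 48% of the stretch of the path in which the bonds change, and judged by how far the bond changes have come, the transition state is central.

How do the two hydrogens compare at that place? For the new bonds, at the transition state, C2-H3 is less advanced than C8-H7. For the old bonds, at the transition state, H3-C3 is less advanced than H7-C7.

How high is the top? The optimised saddle point has a barrier of 44.2 kcal/mol in electronic energy above the complex of the two partners at B3LYP-D3(BJ)/def2-SVP in the gas phase. A single-point energy on the same geometry gives a barrier of 53.3 kcal/mol in electronic energy above the complex of the two partners at ωB97M-V/def2-TZVP//B3LYP-D3(BJ)/def2-SVP in the gas phase.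

Beyond the top, the same four distances are worth reading once again, now with an eye on which carbon each hydrogen sits beside. 75% into the stretch of the path in which the bonds change, the electronic energy at B3LYP-D3(BJ)/def2-SVP in the gas phase stands at 22.4 kcal/mol above the complex of the two partners; C2-H3 is 1.15 Å long (bond order 0.81), C8-H7 is 1.10 Å long (0.83), H3-C3 is 1.70 Å long (0.14), H7-C7 is 1.69 Å long (0.11).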